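The reactant `O=[C:1]=[CH:3]/[CH:8]=[CH:5]\[CH:4]=[CH:9]\C1CCC1` bears a ketene unit at one end of an open carbon chain and a cyclobutyl group at the other, and the product is `O=[C:1]1[CH:3]=[CH:8][CH:5]=[CH:4][C@H:9]1C1CCC1`. As drawn, from left to right, this step is a six-electron ring closure of a dienylketene to a cyclohexa-2,4-dienone. C1, the ketene carbon, is doubly bonded to the oxygen and doubly bonded to C3. Its partner C9 bears one hydrogen and the cyclobutyl group, attached through one carbon of that four-membered ring, and is doubly bonded to C4. Between these ends lie C3, C8, C5 and C4, each with one hydrogen, and the C8-C5 double bond is drawn cis, with C3 and C4 on the same side. In the product, C1-C9 forms and closes a six-membered ring of C1, C3, C8, C5, C4 and C9. No bond is lost outright. C1-C3 drops to a single bond, C8-C5 drops to a single bond and C4-C9 drops to a single bond. C3-C8 rises to a double bond and C5-C4 rises to a double bond. C1 is now a ring carbonyl carbon. C9 is a stereocentre in the product, drawn with one configuration. All energies are electronic energies in the gas phase; the geometries come from B3LYP-D3(BJ)/def2-SVP and stay the same at both levels; reaction energies are differences between the minima at the two ends of the path. This step's reaction energy is -27.2 kcal/mol at B3LYP-D3(BJ)/def2-SVP and -24.2 kcal/mol at B3LYP-D3(BJ)/def2-TZVP; the shift is +3.0 kcal/mol. For this class (67 counted steps), the shift has its median at +2.7 kcal/mol; +2.2 kcal/mol to +3.1 kcal/mol holds eight of ten; this step, one of those counted, lies inside that span. With a further step of this class in hand, add 2.7 kcal/mol to the value at B3LYP-D3(BJ)/def2-SVP, and the result estimates that step's reaction energy at B3LYP-D3(BJ)/def2-TZVP, allowing 0.5 kcal/mol, as far as that span reaches from the median; it is the shift's spread that the margin measures: how near either level comes to the true value is another matter. On this step: -27.2 kcal/mol plus 2.7 kcal/mol gives -24.5 kcal/mol; at B3LYP-D3(BJ)/def2-TZVP the calculation gives -24.2 kcal/mol; the difference, 0.3 kcal/mol, is inside the margin; if the 2.7 kcal/mol is left out, the gap comes to 3.0 kcal/mol.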